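Start with what sits on the reacting atoms of this reaction, as drawn: `Br[C:9]#[N+:4][O-:1].COC(=O)[C:2]#[C:3]c1ccccc1>>COC(=O)[c:2]1[c:9](Br)[n:4][o:1][c:3]1-c1ccccc1`. What do you see on the left? Two molecules. In the first, a bromine atom sits on C9, C9 is triple-bonded to N4, and N4 carries O1, so the chain runs bromine, C9, N4, O1. N4 has a formal positive charge, O1 has a formal negative charge, and O1 bears nothing further. In the second, C2 and C3 are joined by a triple bond. C2 bears the ester group, a methyl ester attached through its carbonyl carbon. C3 bears a phenyl group. So each of the three carbons that react has one substituent: bromine on C9, the ester on C2, the phenyl on C3. As drawn, from left to right, this step is a 1,3-dipolar cycloaddition of a nitrile oxide to an alkyne.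

Now, what changes between those atoms? Read the product on the right. C9 has a new bond to C2, and O1 has a new bond to C3. Two bonds form, C9-C2 and O1-C3, and they close one ring that runs C2, C9, N4, O1, C3 and back to C2. Does any drawn bond break? None does: every bond on the left still joins the same atoms on the right. What differs is how those bonds are drawn. C9-N4 is a triple bond on the left and a ring bond on the right, and the same goes for C2-C3. The formal charges on N4 and O1 are gone from the product as drawn.

Which end meets which? The carbon with the bromine meets the carbon with the ester, and the oxygen meets the carbon with the phenyl group. Where do the groups end up? The bromine stays on C9, the ester on C2, the phenyl group on C3. In the ring, C2 with its ester stands between C9 with its bromine and C3 with its phenyl group. N4 and O1 are neighbours in the ring and bear no group.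

At the saddle point, the reacting atoms form a ring of five atoms. How far have C9-C2 and O1-C3 come there, and where does this step stand among its like?

At B3LYP-D3(BJ)/def2-SVP in the gas phase: electronic energies, counted from the complex of the two partners; a bond's progress is the share made of its change in Wiberg bond order between the path's two ends. 14.3 kcal/mol is the barrier, -81.8 kcal/mol the reaction energy. The saddle point has C9-C2 at 2.28 Å (bond order 0.22) and O1-C3 at 2.39 Å (bond order 0.17). The 158 steps of its class, computed alike, have a median of 18% for how far the two forming bonds have come at the saddle point, and eight of ten lie between 16% and 20%; here it is 16% on the mean: this step lies at the lower edge of that span, within a point of its end. These steps split at their median reaction energy, -76.0 kcal/mol: the more downhill half has its saddle points at a median of 17%, the other half at 19%: in this class the bonds have come less far at the saddle points of the more downhill steps; this step is of the more downhill half. From class to class: of the 167 classes computed alike, the third whose median reaction energies are the most downhill (-107.9 kcal/mol to -35.0 kcal/mol) has its classes' saddle points at a median of 26%, the middle third 39%, the third at the uphill end (-7.8 kcal/mol to +38.4 kcal/mol) 51%; this step's class, at -76.0 kcal/mol, is of the first third; for related steps textbooks know this direction, the more downhill the earlier the saddle point, as the Hammond postulate. A next step of this step's class has 2 points to allow for around the class's median: eight of ten or more of its steps keep within that; less far the more downhill that next step is.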